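Start with what the drawing shows. Partner A is `C[O-:1]`, which bears O1, and partner B is `C[C:6]1(C)C[O:8]1`, which bears C6 and O8. The whole step is `C[O-:1].C[C:6]1(C)C[O:8]1>>C[O:1][C:6](C)(C)C[O-:8]`. The ring of partner B has three members: an oxygen, a methylene carbon and a carbon carrying two methyl groups. That last carbon is C6, and it has no hydrogen of its own. O1 bears the formal negative charge and a single methyl group. O1-C6 forms and C6-O8 breaks, and the negative charge ends on O8.

What would one make of this without a computer? The forecaster pictured a backside displacement at C6 with O8 leaving as an alkoxide. It reasoned that the two methyl groups would hamper the approach of O1, so the new bond should still be long at the top of the path. The forecaster argued that a carbon with two methyl groups could support developing positive character, so the ring bond to O8 should be stretched considerably there. From this it expected cleavage to be further along than bond making. For the height, the forecaster thought that opening the small ring should help, while the basic leaving group and the methyl groups on C6 should keep the climb up. It also reasoned that a polar medium would stabilise the small anion more than the spread-out charge at the top, and that this would add to the barrier.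

What has to be known now is the geometry of the saddle point. The optimised structure has O1-C6 at 2.33 Å and C6-O8 at 1.88 Å at the transition state. For reference, the ring bond starts with C6-O8 at 1.45 Å at the reactant end of the path, and the new bond finishes with O1-C6 at 1.46 Å at the product end of the path. On the forming bond, the blind forecast of 2.10 Å for O1-C6 at the transition state is 0.23 Å shorter than the calculated value. The forecast of 2.00 Å for C6-O8 is 0.12 Å longer than the calculated value and counts as a hit.

Lengths of two different bonds are awkward to set against each other, so how far has each one come? A convention is needed: charges are IAO charges and bond orders are Wiberg bond orders in the IAO basis, at B3LYP-D3(BJ)/ma-def2-SVP (with p functions on hydrogen). By that measure O1-C6 has covered 21% of the way to its product bond order at the transition state, whereas C6-O8 has covered 46% of the way to its product bond order. Along the path O1-C6 lags behind C6-O8. As to which bond is further on, the blind forecast that C6-O8 would be further along than O1-C6 at the transition state holds: at the transition state, O1-C6 is less advanced than C6-O8.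

Which partner pays for reaching this geometry? Energies need their own convention: what follows is electronic energy at ωB97M-V/def2-TZVP on geometries from B3LYP-D3(BJ)/ma-def2-SVP (with p functions on hydrogen) in a conductor-like polarizable continuum model of methanol wherever nothing else is named, with each barrier counted from the separated molecules; the geometries were optimised in that medium too. In the calculation, the electronic distortion energy of partner B at B3LYP-D3(BJ)/ma-def2-SVP (with p functions on hydrogen) in a conductor-like polarizable continuum model of methanol, 20.5 kcal/mol, is larger than that of partner A, 0.1 kcal/mol. Against that cost stands an electronic interaction energy of -5.1 kcal/mol between the two distorted partners at the transition state at B3LYP-D3(BJ)/ma-def2-SVP (with p functions on hydrogen) in a conductor-like polarizable continuum model of methanol.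

How high, then, is the top? The computed answer is a 16.2 kcal/mol barrier in electronic energy above the separated molecules at ωB97M-V/def2-TZVP//B3LYP-D3(BJ)/ma-def2-SVP (with p functions on hydrogen) in a conductor-like polarizable continuum model of methanol. How much does that figure depend on the functional? Across the methods tried, the barrier in electronic energy above the separated molecules in a conductor-like polarizable continuum model of methanol, always with the saddle point and the minima on both sides as optimised at B3LYP-D3(BJ)/ma-def2-SVP (with p functions on hydrogen), comes to 15.4 kcal/mol at B3LYP-D3(BJ)/ma-def2-SVP (with p functions on hydrogen), 12.9 kcal/mol at B3LYP-D3(BJ)/def2-TZVP, 19.5 kcal/mol at M06-2X/def2-TZVP, 17.9 kcal/mol at ωB97X-D/def2-TZVP and 16.2 kcal/mol at ωB97M-V/def2-TZVP. And where does the step end? It closes with a reaction energy in electronic energy between the separate, relaxed molecules of the two sides at ωB97M-V/def2-TZVP//B3LYP-D3(BJ)/ma-def2-SVP (with p functions on hydrogen) in a conductor-like polarizable continuum model of methanol that comes to -26.0 kcal/mol. Concerning the height, the blind forecast of 23.0 kcal/mol for the barrier in electronic energy above the separated molecules at ωB97M-V/def2-TZVP//B3LYP-D3(BJ)/ma-def2-SVP (with p functions on hydrogen) in a conductor-like polarizable continuum model of methanol lies 6.8 kcal/mol over the calculated value.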